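Begin at the reactant end of the path, before any bond has started to change, and take the whole step as drawn: `C[S:6]C(F)(F)F.Fc1cc(F)cc([C:9](=[O:7])[O:5][OH:4])c1>>C[S@:6](C(F)(F)F)=[O:4].Fc1cc(F)cc([C:9]([OH:7])=[O:5])c1`.

The step drawn here, read from left to right, is an oxidation of a sulfide or thiophene at sulfur by a peracid.

What stands at the sulfur that reacts? The sulfide is `C[S:6]C(F)(F)F`. Its S6 is joined to two carbons, one in a methyl group and one in a trifluoromethyl group, and these two groups make up everything bonded to S6 at this end of the path.

What does the peracid bring? The peracid is `Fc1cc(F)cc([C:9](=[O:7])[O:5][OH:4])c1`. Read from the ring outward, it runs through C9, O5 and O4 to H4. C9 stands on a benzene ring of six carbons, carries O7 by a double bond and is joined to O5 by a single bond. O5 is joined to O4, and O4 carries H4. Two fluorine atoms sit on the ring, each meta to the ring carbon that bears C9, and both ring carbons next to that one carry hydrogen.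

Which oxygen ends up on sulfur? It is O4, the outer oxygen of the peroxide link. S6-O4 forms, and O4-O5 breaks. The product at this side is the sulfoxide `C[S@:6](C(F)(F)F)=[O:4]`, in which S6 keeps its methyl and trifluoromethyl groups and gains O4.

Where does the hydrogen go? O4 gives it up and O7 takes it: O4-H4 breaks, and H4-O7 forms. H4 thus passes from one oxygen of the peracid to another in the same step.

What becomes of the carbon between the two remaining oxygens? O5-C9 rises to a double bond, and C9-O7 drops to a single bond. The two oxygens on C9 have exchanged their roles: O5, once part of the peroxide link, is now the carbonyl oxygen, and O7, once the carbonyl oxygen, now carries the former H4. The product at this side is the carboxylic acid `Fc1cc(F)cc([C:9]([OH:7])=[O:5])c1`, with the ring and its two fluorine atoms as they were.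

How many bonds are involved in all? Two bonds form, S6-O4 and H4-O7. Two break, O4-H4 and O4-O5. The two bonds from C9 to oxygen change their order.

At B3LYP-D3(BJ)/def2-SVP in the gas phase: electronic energies, counted from the complex of the two partners; a bond's progress is the share made of its change in Wiberg bond order between the path's two ends. 17.9 kcal/mol up to the saddle point, -36.7 kcal/mol from end to end of the path. The saddle point has S6-O4 at 2.05 Å (bond order 0.50), H4-O7 at 1.59 Å (bond order 0.17), O4-H4 at 1.02 Å (bond order 0.69) and O4-O5 at 1.88 Å (bond order 0.46).

The 74 steps of its class, computed alike, have a median of 26% for how far the four forming and breaking bonds have come at the saddle point, and eight of ten lie between 22% and 32%; here it is 32% on the mean: this step lies at the upper edge of that span, within a point of its end. Up to a reaction energy of -41.7 kcal/mol, their median, these steps make up the more downhill half, with saddle points at a median of 24%; the other half at 28%: in this class the bonds have come less far at the saddle points of the more downhill steps; this step is of the less downhill half. Beside two other classes computed alike, from the most downhill on, each with its median reaction energy and the median of how far the bonds have come at its saddle points: this step's own class, 74 steps: -41.7 kcal/mol, 26%; 33 steps of the kind a four-centre beta-elimination of a 2-substituted ethylsilane: -6.3 kcal/mol, 54%; 34 steps of the kind a [2+2] cycloreversion of a cyclobutanone to a ketene and an alkene: +22.7 kcal/mol, 52%. Eight of ten or more of the steps of this step's class keep within 6 points of its median; allow for as much on a next step of the class; less far the more downhill that next step is. The def2-SVP basis is too small for the bonds of oxidised sulfur. On the same geometries the more reliable ωB97M-V/def2-TZVP gives this step a reaction energy of -45.5 kcal/mol. At ωB97M-V/def2-TZVP the median reaction energy for this step's class would be about -52 kcal/mol in place of -41.7 kcal/mol.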